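`C=[C:2]([C:6](N)=[C:7](C)C)[NH:8]C`

Which bonds have to be made and broken among N8, C7, C6 and C2 in `C=[C:2]([C:6](N)=[C:7](C)C)[NH:8]C>>C=[C:2]1[C-:6](N)[C:7](C)(C)[N@@H+:8]1C`? The class of this step gathers steps that start from one molecule, drawn from a public data set and recomputed alike, in each of which, as here, a carbon-nitrogen bond forms and a carbon-carbon double bond becomes a single bond. The class takes in which changing bonds share an atom and leaves out all else in a structure; in size the members go up to 10 non-hydrogen atoms.

What is the reactant? It is one open-chain diene, with a methylene end on C2 and the second double bond between C6 and C7. C2 also bears N8, an amine nitrogen with one hydrogen and one methyl group. C6 bears an amino group, and C7 bears two methyl groups.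

Which bonds change as drawn? N8-C7 forms, joining the nitrogen on C2 to the dimethyl-substituted end of the diene. C6-C7 drops to a single bond. No bond is drawn as breaking.

What is new in the product? A four-membered ring of C2, C6, C7 and N8 closes, with the methylene group of C2 outside it. N8 now bears four bonds, to C2, C7, its methyl group and its hydrogen, and a formal positive charge. C6 bears a formal negative charge next to its amino group. C7 bears N8, C6 and its two methyl groups. C6 and N8 are not bonded to each other, and the molecule is neutral overall.

Counted from the minimum at the reactant end of the path: electronic energies, gas phase, geometries from B3LYP-D3(BJ)/def2-SVP throughout. The barrier of this step: 64.0 kcal/mol at B3LYP-D3(BJ)/def2-SVP; 62.9 kcal/mol at ωB97M-V/def2-TZVP; the move, -1.1 kcal/mol. Eight of ten of the 96 steps of its class computed alike show a move between -3.4 kcal/mol and +2.8 kcal/mol, with a median of -0.5 kcal/mol: this step lies inside that span. A small median move, -0.5 kcal/mol: the allowance is what to mind; the barrier at ωB97M-V/def2-TZVP of a next step computed alike is estimated by its barrier at B3LYP-D3(BJ)/def2-SVP with the class's median added, give or take 3.3 kcal/mol: in the class itself that held for eight of ten or more of the steps. With nothing added this step's barriers at B3LYP-D3(BJ)/def2-SVP and at ωB97M-V/def2-TZVP lie 1.1 kcal/mol apart; adding the median gives 63.5 kcal/mol and leaves 0.6 kcal/mol: within the allowance. This step is one of the 96 steps counted.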